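Where on its path does the saddle point of the step `CO[C:7]([O:6][CH2:3][C:5](COC(C)=O)=[CH2:8])=[CH2:9]>>CO[C:7](=[O:6])[CH2:9][CH2:8][C:5](COC(C)=O)=[CH2:3]` lie, and how does that position stand among the steps of its class?

The ring of atoms in which the bonds change runs C9, C7, O6, C3, C5, C8 and back to C9; at the saddle point these six reacting atoms form a ring in the shape of a boat. As drawn, from left to right, this step is a Claisen-type [3,3]-sigmatropic rearrangement of an allyl vinyl or allyl aryl ether, sulfide or amine.

The reactant, `[CH2:8]=[C:5]([CH2:3][O:6][C:7](=[CH2:9])OC)COC(C)=O`, is an open chain with two carbon-carbon double bonds. C9 is a methylene end, doubly bonded to C7, and C7 carries two oxygen atoms: O6 and the oxygen of a methoxy group. This makes the reactant a ketene acetal. O6 links C7 to C3, a methylene carbon attached to C5. C5 is doubly bonded to C8, the second methylene end. The atoms O6, C7 and C9 make up the vinyl part of the ether, and C3, C5 and C8 make up its allyl part.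

The product, `[CH2:3]=[C:5]([CH2:8][CH2:9][C:7](=[O:6])OC)COC(C)=O`, is a methyl ester. C7 is its carbonyl carbon, O6 its carbonyl oxygen, and the methoxy group stays on C7. C9 and C8 are now two methylene groups in the chain that leads from C7 to C5, and C3 is the methylene end of the new double bond at C5.

One bond forms: C9-C8, between the two methylene ends of the reactant. One bond breaks: O6-C3. C7-O6 rises to a double bond, and C3-C5 rises to a double bond. C9-C7 drops to a single bond, and C5-C8 drops to a single bond.

Of the six reacting atoms, two carry a group beyond the ring atoms. C7 bears the methoxy group, and C5 bears an acetoxymethyl branch, whose acetate oxygen stands one carbon away from C5. This branch is the same in reactant and product. C3, C8 and C9 each carry two hydrogens in the reactant, and O6 carries no group of its own.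

Energies are electronic, at B3LYP-D3(BJ)/def2-SVP in the gas phase, counted from the minimum at the reactant end of the path; how far a bond has come means the share made of its change in Wiberg bond order between the path's two ends.

The barrier comes to 21.3 kcal/mol, the reaction energy to -34.9 kcal/mol.

At the saddle point C9-C8 measures 2.48 Å (bond order 0.27) and O6-C3 measures 1.83 Å (bond order 0.50).

On the mean the two forming and breaking bonds have come 37% of their way at the saddle point; the 2,117 steps of its class computed alike show a median of 44%, eight of ten between 37% and 54%: this step lies at the lower edge of that span, within a point of its end.

Up to a reaction energy of -16.3 kcal/mol, their median, these steps make up the more downhill half, with saddle points at a median of 41%; the other half at 46%: in this class the bonds have come less far at the saddle points of the more downhill steps; this step is of the more downhill half.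

Three classes, computed alike and ordered by their median reaction energies, each with that median and, behind it, the median of how far the bonds have come at its saddle points: 223 steps of the kind a 1,3-dipolar cycloaddition of a nitrone to an alkyne: -43.3 kcal/mol, 31%; this step's own class, 2,117 steps: -16.3 kcal/mol, 44%; 32 steps of the kind a [2+2] cycloreversion of a cyclobutanone to a ketene and an alkene: +22.7 kcal/mol, 52%.

Eight of ten or more of the steps of this step's class keep within 10 points of its median; allow for as much on a next step of the class; less far the more downhill that next step is.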